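In `O=c1o[cH:6][cH:8][cH:2][cH:7]1`, C6 is bonded to the ring oxygen and C7 to the ring carbonyl carbon, with C8 and C2 between them. In `CN(C)C(=O)[C:1]#[CH:5]`, C1 carries the dimethylamide group and C5 carries a hydrogen. The step as drawn is `O=c1o[cH:6][cH:8][cH:2][cH:7]1.CN(C)C(=O)[C:1]#[CH:5]>>CN(C)C(=O)[C:1]1=[CH:5][C@H:6]2OC(=O)[C@@H:7]1[CH:2]=[CH:8]2`. C7-C1 and C6-C5 are the two bonds that form, and the lactone group bridges C6 and C7 in the product. C2-C8 gains double-bond character, and the product shows it drawn double, while C1-C5 drops from a triple to a double bond and C2-C7 and C6-C8 become single bonds.

The step drawn here, read from left to right, is a Diels-Alder reaction of a 2-pyrone with an alkyne.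

From the structures the forecaster reasoned that the pyrone ring would be a reluctant diene. It reasoned that the ring would have to surrender some cyclic delocalization at the transition state. The forecaster thought that the dimethylamide group would lower the acceptor orbital of the triple bond, but that this activation would be weaker than with an ester or a nitrile. It judged the linear alkyne to be a less polarizable partner. The forecaster inferred its estimate of the barrier from these points. For the reaction energy, the forecaster reasoned that trading pi bonds for two new sigma bonds should release energy. It expected the lost delocalization and the cost of the bridged bicyclic lactone to temper that gain.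

For the numbers, the level is ωB97M-V/def2-TZVP//B3LYP-D3(BJ)/def2-SVP in the gas phase and the energies are given in electronic energy, unless something else is named; a barrier is counted from the separated molecules. The calculation finds a barrier of 18.7 kcal/mol in electronic energy above the separated molecules at ωB97M-V/def2-TZVP//B3LYP-D3(BJ)/def2-SVP in the gas phase. The blind forecast of 24.0 kcal/mol for the barrier in electronic energy above the separated molecules at ωB97M-V/def2-TZVP//B3LYP-D3(BJ)/def2-SVP in the gas phase was 5.3 kcal/mol too high.

The kind of energy comes next. Zero-point energy brings a barrier of 19.7 kcal/mol in electronic energy with zero-point energy above the separated molecules at ωB97M-V/def2-TZVP//B3LYP-D3(BJ)/def2-SVP in the gas phase. Enthalpy brings a barrier of 19.1 kcal/mol in enthalpy above the separated molecules at ωB97M-V/def2-TZVP//B3LYP-D3(BJ)/def2-SVP in the gas phase. The free energy of activation is the free energy of the saddle point minus that of the starting state, the quantity that governs the rate of a step in transition-state theory. For this saddle point the computed value is a barrier of 32.9 kcal/mol in free energy (harmonic, 1 atm) above the separated molecules at ωB97M-V/def2-TZVP//B3LYP-D3(BJ)/def2-SVP in the gas phase. Treating the low modes after Grimme gives a barrier of 33.6 kcal/mol in free energy (low modes after Grimme, 1 atm) above the separated molecules at ωB97M-V/def2-TZVP//B3LYP-D3(BJ)/def2-SVP in the gas phase. Changing the standard state gives a barrier of 31.0 kcal/mol in free energy (harmonic, 1 M) above the separated molecules at ωB97M-V/def2-TZVP//B3LYP-D3(BJ)/def2-SVP in the gas phase. Both treatments at once give a barrier of 31.7 kcal/mol in free energy (low modes after Grimme, 1 M) above the separated molecules at ωB97M-V/def2-TZVP//B3LYP-D3(BJ)/def2-SVP in the gas phase.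

Every count so far begins at the separated molecules. The minimum at the reactant end of the path is the complex of the two partners, and from there the calculation has a barrier of 27.7 kcal/mol in electronic energy above the complex of the two partners at ωB97M-V/def2-TZVP//B3LYP-D3(BJ)/def2-SVP in the gas phase. The same starting point also carries a barrier of 29.0 kcal/mol in free energy (harmonic, 1 atm) above the complex of the two partners at ωB97M-V/def2-TZVP//B3LYP-D3(BJ)/def2-SVP in the gas phase. Counted from the complex of the two partners the barrier in electronic energy at B3LYP-D3(BJ)/def2-SVP in the gas phase is 11.4 kcal/mol higher than counted from the separated molecules. The depth of the complex is no sharp number here: in a double-zeta basis close partners borrow each other's basis functions, and that lowers both the complex and the transition state by a few kcal/mol against the separated molecules.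

What remains is where the step leads. The step shows a reaction energy in electronic energy between the separate, relaxed molecules of the two sides at ωB97M-V/def2-TZVP//B3LYP-D3(BJ)/def2-SVP in the gas phase that comes to -40.5 kcal/mol. The blind forecast of -28.0 kcal/mol for the reaction energy in electronic energy between the separate, relaxed molecules of the two sides at ωB97M-V/def2-TZVP//B3LYP-D3(BJ)/def2-SVP in the gas phase was 12.5 kcal/mol too high. The path shows a reaction energy in electronic energy between the minima at the two ends of the path at ωB97M-V/def2-TZVP//B3LYP-D3(BJ)/def2-SVP in the gas phase that comes to -31.5 kcal/mol. The same path also shows a reaction energy in electronic energy between the minima at the two ends of the path at B3LYP-D3(BJ)/def2-SVP in the gas phase that comes to -26.6 kcal/mol.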